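Student: In `CCC[C:4]#[N+:3][N-:7][C:9](OC)=[O:2]>>CCC[c:4]1[n:3][n:7][c:9](OC)[o:2]1`, which bonds have to be made and broken, and what does the step look like on each side?

Tutor: C4-O2 is the bond to make, and it is the one new bond of the drawing. As drawn, from left to right, this step is a ring closure of an N-acyl nitrile imine to a 1,3,4-oxadiazole. The ring closes through the carbonyl oxygen of the alkoxycarbonyl group on nitrogen, not through that group's alkoxy oxygen.

Take the left side. The reactant is a neutral molecule that carries two formal charges, the plus on N3 and the minus on N7. C4 bears a straight propyl chain and is triple-bonded to N3. N7 is joined to N3 and to C9, the carbon of the alkoxycarbonyl group. C9 carries a double bond to O2 and a methoxy group.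

Now the right side. The product is a five-membered ring with two adjacent nitrogens and one oxygen. O2 now stands between C4 and C9, and both formal charges are gone. No pair of bonded atoms comes apart: C4-N3, triple on the left, is double on the right when the ring is written with alternating bonds, and C9-O2 drops to a single bond. N7-C9 rises to a double bond.

The two levels differ in how the energy is computed, not in the structures: the geometries are those of B3LYP-D3(BJ)/def2-SVP; the comparison is of electronic energies in the gas phase; a reaction energy is the difference between the reactant and the product, each at its lowest located minimum. From B3LYP/def2-SVP to B3LYP-D3(BJ)/def2-SVP this step's reaction energy goes from -19.5 kcal/mol to -20.0 kcal/mol, a shift of -0.5 kcal/mol. In this class, with 134 steps counted, the median shift is -0.9 kcal/mol, with eight of ten between -1.0 kcal/mol and -0.5 kcal/mol; this step, one of those counted, lies at the upper end of that span. For a further step of this class, the reaction energy at B3LYP-D3(BJ)/def2-SVP is estimated as the one at B3LYP/def2-SVP less 0.9 kcal/mol, with a margin of 0.4 kcal/mol (how far that span reaches from its median); such a margin covers the move from one level to the other and says nothing of the error left at the second. This step by the rule: -19.5 kcal/mol less 0.9 kcal/mol comes to -20.4 kcal/mol; the calculation at B3LYP-D3(BJ)/def2-SVP has -20.0 kcal/mol; the two values lie 0.4 kcal/mol apart, inside the margin; without the median shift the two values lie 0.5 kcal/mol apart. B3LYP-D3(BJ)/def2-SVP puts this step's reaction energy too high: on the same geometries ωB97M-V/def2-TZVP gives -28.6 kcal/mol.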